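How do I read this step from its structures, and how high is its barrier?

Start with what stands on and next to the reacting atoms in the drawing: `O=C1CC[N+:5](=[CH2:2])[N-:1]1.CC[C:9]#[CH:7]>>CC[C:9]1=[CH:7][N:1]2C(=O)CC[N:5]2[CH2:2]1`. The step drawn here, read from left to right, is a 1,3-dipolar cycloaddition of an azomethine imine to an alkyne.

The molecule `[CH2:2]=[N+:5]1CCC(=O)[N-:1]1` is a five-membered ring of three carbons and two nitrogens, with the two nitrogens bonded to each other. N1 carries the formal negative charge, and its other ring neighbour is the carbonyl carbon. N5 carries the formal positive charge, and its other ring neighbour is a methylene group. N5 is also double-bonded to C2, a methylene carbon outside the ring. The molecule `[CH:7]#[C:9]CC` is a terminal alkyne: C7 bears one hydrogen, C9 bears an ethyl group, and C9-C7 is a triple bond.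

Two bonds form: C2-C9 joins the methylene carbon to the ethyl-bearing alkyne carbon, and N1-C7 joins the negatively charged nitrogen to the hydrogen-bearing alkyne carbon. C2-N5 drops to a single bond, and C9-C7 drops to a double bond. The product `CC[C:9]1=[CH:7][N:1]2C(=O)CC[N:5]2[CH2:2]1` carries no formal charges. Its new five-membered ring runs through C2, C9, C7, N1 and N5, and it shares both nitrogens with the starting ring. C2 is now a ring methylene group, and C9 and C7 keep their ethyl group and hydrogen.

One level throughout, B3LYP-D3(BJ)/def2-SVP, geometries and harmonic frequencies included; 298.15 K, ideal gases at 1 atm each; in this class two molecules meet at the saddle point; each barrier is taken from the separated molecules. To reach a free energy of activation the electronic barrier is corrected for zero-point energy, for thermal enthalpy and, through minus the temperature times its change, for entropy. This step has an electronic barrier of 7.3 kcal/mol; in free energy it stands at 21.2 kcal/mol: a correction of +13.9 kcal/mol. At the saddle point the two partners travel and tumble as one body; the free motion that is lost shows in the entropy term, +13.2 kcal/mol by itself. With 392 of the class's steps counted the median correction is +13.9 kcal/mol; four in five range from +12.7 kcal/mol to +15.4 kcal/mol; the step told here lies inside that range. The electronic barrier of a further step, raised by 13.9 kcal/mol, estimates the barrier in free energy; the margin, 1.5 kcal/mol, was enough for at least four in five counted steps. Here: 7.3 kcal/mol plus 13.9 kcal/mol makes 21.2 kcal/mol, against 21.2 kcal/mol computed: 0.0 kcal/mol apart, inside the margin.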